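`c1ccc([N+:2](=[CH2:3])[O-:1])cc1.Fc1cccc([C:8]#[CH:4])c1>>Fc1cccc([C:8]2=[CH:4][O:1][N:2](c3ccccc3)[CH2:3]2)c1`

`COC(=O)C[N+:2](=[CH2:3])[O-:1].Fc1cccc([C:8]#[CH:4])c1>>COC(=O)C[N:2]1[CH2:3][C:8](c2cccc(F)c2)=[CH:4][O:1]1`

Taken from left to right as drawn, each of the two reactions is a 1,3-dipolar cycloaddition of a nitrone to an alkyne.

Single change between the two structures: the group on N2, phenyl in the phenyl member, (methoxycarbonyl)methyl in the (methoxycarbonyl)methyl member. Left-hand side of each reaction: a nitrone and the same terminal alkyne, two separate molecules. In the nitrone, N2 carries a formal plus charge and a double bond to the methylene carbon C3, and O1 carries a formal minus charge. In the alkyne, C8 and C4 are joined by a triple bond; C8 bears the meta-fluorophenyl ring, C4 a hydrogen. Right-hand side of each reaction: one molecule, with a five-membered ring of O1, N2, C3, C8 and C4.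

The bond changes are identical for both members. C3-C8 and O1-C4 are the two new bonds. N2-C3 drops to a single bond, and C8-C4 drops to a double bond. No pair of atoms loses its bond outright, and the formal charges on N2 and O1 are gone.

Now the changed group. On the left-hand side it sits on N2, an atom whose bonds change, next to C3 and O1. On the right-hand side it is on N2 again, now a ring atom between C3 and O1. In the phenyl member a carbon of the phenyl ring is attached straight to N2. In the (methoxycarbonyl)methyl member a methylene carbon outside the ring is attached to N2, and the ester group stands on that methylene, with the ester carbon two bonds from N2.

Which member has the lower, that is the more negative, reaction energy is said only for differences above 1.0 kcal/mol; the four numbers rest on the structures optimised in the gas phase; either member's reaction energy is a difference between the separate, relaxed molecules of the two sides: right-hand side less left-hand side; only the medium changes; the reaction energies stay electronic and at B3LYP-D3(BJ)/def2-SVP.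

In the gas phase the reaction energy of the phenyl member is -55.6 kcal/mol and that of the (methoxycarbonyl)methyl member -54.9 kcal/mol, 0.7 kcal/mol from each other: no lower member is named.

The phenyl member's reaction energy in a conductor-like polarizable continuum model of acetonitrile amounts to -51.7 kcal/mol, the (methoxycarbonyl)methyl member's to -49.9 kcal/mol; the phenyl member's reaction energy is the lower of the two, by 1.8 kcal/mol.

The (methoxycarbonyl)methyl member's reaction energy less the phenyl member's equals the energy of an exchange on paper, in which the (methoxycarbonyl)methyl member's reaction runs forwards and the phenyl member's backwards.

As the medium changes, the phenyl member's reaction energy shifts by +3.9 kcal/mol, the (methoxycarbonyl)methyl member's by +5.0 kcal/mol; the difference between the two changes by 1.1 kcal/mol, from +0.7 kcal/mol to +1.8 kcal/mol.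

Within the class (482 counted pairs from 461 reactions), 0.4 kcal/mol is the median size of a difference's change, 5.3 kcal/mol that of a reaction energy's shift; in eight pairs out of ten the change is 0.9 kcal/mol or less; 315 pairs can be ranked in the gas phase, and in the conductor-like model of acetonitrile the ranking is unchanged in 285, reversed in none and lost, as too close, in 30; this pair was itself counted for the class.

If a further pair from the class is to be judged, the difference in the gas phase is kept as the estimate in the conductor-like model of acetonitrile, with 0.9 kcal/mol either way covering eight cases out of ten; of the 315 ranked pairs the ranking survives in 285; for a single reaction energy the median shift is 5.3 kcal/mol: at least twice a difference's 0.4 kcal/mol; whether the continuum model is right in itself, these counts do not say.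

This pair's own difference changes by 1.1 kcal/mol between the two settings, outside the rule's 0.9 kcal/mol; and a ranking is possible in the conductor-like model of acetonitrile (the phenyl member lower) but not in the gas phase.

How often such an estimate holds was counted on some computed cases of the class; for further cases it may hold less often.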